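A: The forecaster saw the two drawn structures, the list of bonds that change, and what was asked. It saw no length, no bond order and no energy. The reactant is `CC1[CH:9]=[N:7][CH2:2][CH:5](C)N1`, a six-membered ring, and the product is the open chain `[CH-]=[N+]=CC(C)NCC`.

B: Then read the drawing with me. What has to happen?

A: Three things. C2-H2 breaks. C5-H2 forms. C5-C2 breaks, and that opens the ring. C2, C5 and H2 are the reacting atoms, a ring of three. As drawn, C2 ends with a formal negative charge and N7 with a formal positive one.

B: How did the forecaster reason from there?

A: The forecaster judged the charge-separated product to be high in energy. It reasoned that nothing in the molecule would stabilise that end of the chain. From a product so high above the reactant it inferred that the transition state would be late. The forecaster pictured a hydrogen shift between two directly bonded carbons, and it thought that this would be costly. So it expected a barrier above that of an ordinary pericyclic step. It expected the carbon-carbon bond to be stretched beyond bonding distance at the saddle point. It also expected the breaking bond to hydrogen to be stretched past its normal value.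

B: Geometry before energy, then. Where do the three atoms start?

A: For the ring, the calculation gives a C5-C2 distance of 1.53 Å at the reactant end of the path and a C2-H2 distance of 1.11 Å.

B: And at the saddle point?

A: There the calculation gives lengths of 1.37 Å for C5-H2 and 1.26 Å for C2-H2 and 2.33 Å for C5-C2 at the transition state. The mode along which the atoms move has a single imaginary frequency of 922i cm-1.

B: Lengths alone do not tell me how much bonding remains. What do the bond orders say?

A: One convention beforehand: charges are IAO charges and bond orders are Wiberg bond orders in the IAO basis, at B3LYP-D3(BJ)/def2-SVP. The calculation then finds C5-C2 with a bond order of 0.29 at the transition state, and C2-H2 with a bond order of 0.53. Measured as progress, C5-C2 stands at 70% of its change in bond order, while C2-H2 stands at 43% of its change in bond order.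

B: And the new bond to H2?

A: In the calculation, C5-H2 stands at 42% of its change in bond order. Over all three, the three forming and breaking bonds have made 52% of their change in bond order on average.

B: Does the path break up into separate events?

A: By the calculation, along the path the bonds change in one stage. Within it, along the path C5-C2 changes before C2-H2, and along the path C5-H2 lags behind C5-C2.

B: Now the energies. State the convention.

A: For everything that comes now, the level is M06-2X/def2-TZVP//B3LYP-D3(BJ)/def2-SVP in the gas phase and the energies are given in electronic energy, unless something else is named; a barrier is counted from the minimum at the reactant end of the path. The calculation gives a reaction energy of 48.9 kcal/mol in electronic energy between the minima at the two ends of the path at M06-2X/def2-TZVP//B3LYP-D3(BJ)/def2-SVP in the gas phase.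

B: And the climb to the saddle point?

A: The calculation gives a barrier of 81.3 kcal/mol in electronic energy above the minimum at the reactant end of the path at M06-2X/def2-TZVP//B3LYP-D3(BJ)/def2-SVP in the gas phase.

B: Then go through the items one by one. The barrier?

A: On the barrier: the blind forecast of 72.0 kcal/mol for the barrier in electronic energy above the minimum at the reactant end of the path at M06-2X/def2-TZVP//B3LYP-D3(BJ)/def2-SVP in the gas phase came out 9.3 kcal/mol too low.

B: The place of the saddle point on the path?

A: On that item, the blind forecast that the transition state would be late does not hold: the saddle point is central.

B: The bond from C2 to the migrating hydrogen?

A: On this length: the blind forecast of 1.40 Å for C2-H2 at the transition state came out 0.14 Å too long, which counts as a hit.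

B: And the ring bond that opens?

A: On this length: the forecast of 2.15 Å for C5-C2 came out 0.18 Å too short.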